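For the structures `O[C@@H](c1ccc2ccccc2c1)c1coc([S@:5]([CH2:9][CH:2]=[CH2:3])=[O:6])n1>>[C@@H](O)(c1coc([S:5][O:6][CH2:3][CH:2]=[CH2:9])n1)c1cc2ccccc2cc1` the forecaster pictured a single thermal shift and no charged intermediate. The drawing shows a [2,3]-sigmatropic shift of an allyl sulfoxide. In the reactant S5 carries O6, the allyl chain through C9, and an oxazole ring at the ring carbon lying between the ring oxygen and the ring nitrogen. The ring carbon next to the ring nitrogen bears a carbon with a hydroxyl group and a naphthyl group. Two bonds change as drawn: C3-O6 forms and C9-S5 breaks. In the reactant the carbon-carbon double bond lies between C2 and C3, and in the product it lies between C2 and C9, while S5-O6 drops from a double to a single bond.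

The forecaster judged the oxazole ring on sulfur to be the important substituent. It reasoned that this electron-poor ring would draw density from sulfur and weaken C9-S5. The forecaster expected the ring to help sulfur accept the electron pair during its reduction from sulfoxide to sulfenate. It concluded that the heteroaryl group should lower the barrier slightly. The forecaster assumed that the hydroxyl and naphthyl groups would matter little, apart from a possible weak contact between the hydroxyl group and the sulfinyl oxygen in the gas phase. Such a contact was expected to favour the reactant slightly over the transition state and to offset some of that gain. The forecaster judged that these two effects would partly cancel in its figure for the barrier. It reasoned that the large radius of sulfur would show in a strong stretch of C9-S5 at the transition state. It expected C3-O6 to stay long there, compared with the same bond in the product.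

Now to the calculation. Energies and coordinates come from OrbMol v2, a neural network potential. Values are gas-phase electronic energy, counted from the path's first minimum. How high is this step? The calculation yields a barrier of 20.5 kcal/mol. The blind guess of 20.5 kcal/mol for the barrier was right to the printed digit. The energy balance of the step comes to a -5.1 kcal/mol reaction energy between the two end minima. The barrier comes from one initial conformer.

Bond orders are Wiberg's, taken from GFN2-xTB. How far have the bonds changed at the transition state? Among the bonds that remain, the computed structure has an S5-O6 bond order of 1.64 in the transition structure, a C2-C9 bond order of 1.47 and a C3-C2 bond order of 1.47. The carbon-sulfur bond carries a C9-S5 bond order of 0.37, and the carbon-oxygen bond carries a C3-O6 bond order of 0.32.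

How long are these two bonds? For the bond to sulfur, the optimised structures have a C9-S5 distance of 1.84 Å at the reactant end of the path and C9-S5 measuring 2.39 Å in the transition structure. The guess of 2.35 Å for C9-S5 came out 0.04 Å too short. For the bond to oxygen, they have a C3-O6 length of 1.45 Å in the path's last minimum and C3-O6 measuring 2.04 Å at the transition state. The forecast of 2.05 Å for C3-O6 was 0.01 Å too long. The potential was built to copy ωB97M-V/def2-TZVPD. The energy of the saddle point was lowered by three tenths of a kcal/mol, a correction fitted to DFT on like steps. The gas-phase reaction energy does not settle the direction: in solution an allylic sulfoxide is usually more stable than its sulfenate, though less so with an electron-poor ring on sulfur.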